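The bonds to make, and any to break, are named by the atom labels in this drawing: `[N-:7]=[N+:3]=[O:1].COc1cccc(C[C:2]#[CH:6])c1>>COc1cccc(C[c:2]2[n:7][n:3][o:1][cH:6]2)c1`. The step drawn here, read from left to right, is a 1,3-dipolar cycloaddition of nitrous oxide to an alkyne. Two new bonds are needed, O1-C6 and N7-C2, and no atom leaves its partner, so nothing breaks outright. On the left stand two molecules. One is nitrous oxide, a chain of three atoms with N3 between N7 and O1; N7 carries the formal negative charge, N3 the formal positive charge, and O1 none. The other is an alkyne whose triple bond joins C6 and C2. C6 is the end of the carbon chain and carries a hydrogen. C2 carries a methylene group, and that methylene is attached to a benzene ring with a methoxy group in the meta position. On the right stands one molecule, built around a five-membered ring of two carbons, two nitrogens and one oxygen, drawn with no formal charges. Its ring bond C6-C2 is drawn triple in the alkyne, while its ring bonds O1-N3 and N3-N7 are drawn double in nitrous oxide. The two levels differ in how the energy is computed, not in the structures: the geometries are those of B3LYP-D3(BJ)/def2-SVP; electronic energies in the gas phase are used throughout; a reaction energy is the difference between the separate, relaxed molecules of the two sides. At B3LYP/def2-SVP this step's reaction energy is -41.2 kcal/mol; at B3LYP-D3(BJ)/def2-SVP it is -45.4 kcal/mol: the reaction energy shifts by -4.2 kcal/mol. For this class (56 counted steps), the shift has its median at -5.3 kcal/mol; -6.6 kcal/mol to -4.1 kcal/mol holds eight of ten; this step, one of those counted, lies inside that span. For a further step of this class, its reaction energy at B3LYP/def2-SVP less 5.3 kcal/mol stands for the one at B3LYP-D3(BJ)/def2-SVP, with a margin of 1.3 kcal/mol, as far as that span reaches from the median; the margin tells how well the one level can stand in for the other in this class, not how accurate either is. This step by the rule: -41.2 kcal/mol less 5.3 kcal/mol comes to -46.5 kcal/mol; at B3LYP-D3(BJ)/def2-SVP the calculation gives -45.4 kcal/mol; the two values lie 1.1 kcal/mol apart, inside the margin.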